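`C/[N:3]=[C:7](\c1ccc(C#N)cc1)[O:8][c:9]1ccccc1`

C9-N3 forms and C9-O8 breaks, and this is the reaction that asks for both: `C/[N:3]=[C:7](\c1ccc(C#N)cc1)[O:8][c:9]1ccccc1>>C[N:3]([C:7](c1ccc(C#N)cc1)=[O:8])[c:9]1ccccc1`. The step drawn here, read from left to right, is a Chapman rearrangement. What is the molecule on the left? It is an aryl imidate. C7 carries a double bond to N3, a single bond to O8, and a benzene ring that bears a cyano group para to the point where C7 is attached. N3 has a methyl group as its other substituent. O8 links C7 to C9, and C9 is a ring carbon of an unsubstituted phenyl group. And the molecule on the right? You are looking at an amide: C7 has its double bond to O8, and N3 is bonded to three carbons, namely the methyl carbon, C7 and C9. What has to change between the two? C9 passes from O8 to N3. At the centre of the drawing, C7-N3 drops to a single bond and O8-C7 rises to a double bond. Where do the two ends of this shift stand? Look at O8 and N3: each is bonded to C7 on both sides of the arrow. Does any atom carry a formal charge? None does, in either structure. A solvent model enters by single points alone, on the geometries optimised in the gas phase; the level is B3LYP-D3(BJ)/def2-SVP throughout, and the kind of energy is electronic; a barrier is counted from the reactant at its lowest located minimum. From the gas phase to a conductor-like polarizable continuum model of toluene this step's barrier goes from 40.5 kcal/mol to 39.8 kcal/mol, and the shift is -0.7 kcal/mol. With 151 steps of this class counted, a median shift of -1.1 kcal/mol is found, and a span of -1.9 kcal/mol to -0.6 kcal/mol for eight of ten; this step is one of the counted; it lies within that span. Turning to a further step of this class, take 1.1 kcal/mol off the value in the gas phase, and the result estimates that step's barrier in the conductor-like model of toluene; that estimate has a margin of 0.8 kcal/mol (so far does the span reach from its median); that margin is on the change of medium alone; at 0.8 kcal/mol the margin is over half of the median's 1.1 kcal/mol: the rule says which way the barrier shifts rather than how far. Worked through for this step, 40.5 kcal/mol less 1.1 kcal/mol equals 39.4 kcal/mol; computed in the conductor-like model of toluene, the barrier is 39.8 kcal/mol, so that 0.4 kcal/mol lies between the two, inside the margin; without the 1.1 kcal/mol of the rule the gap is 0.7 kcal/mol.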